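The reaction `CCC[B:3](CCC)[CH2:8][C:4](C)=[O:2]>>CCC[B:3](CCC)[O:2][C:4](C)=[CH2:8]` needs one bond made and one bond broken. B3-O2 forms. B3-C8 breaks. On the left stands a ketone: C4 is the carbonyl carbon, doubly bonded to O2, and it carries a methyl group and the methylene carbon C8. C8 is joined in turn to B3, and B3 bears two propyl groups beside it. On the right stands a boron enolate: O2 links C4 to B3, and C4 is doubly bonded to C8. The step drawn here, read from left to right, is a 1,3-shift of boron from carbon to oxygen in an alpha-boryl ketone. Four bonds change in all, and they involve just four atoms: B3, C8, C4 and O2. The new bond B3-O2 joins boron to the carbonyl oxygen, and B3-C8 is lost from the carbon that stands next to the carbonyl carbon. Between these two, C4-O2 drops to a single bond and C8-C4 rises to a double bond, so the double bond of the left-hand structure moves from the oxygen side of C4 to the carbon side. B3 has three neighbours on both sides: on the left two propyl carbons and C8, on the right the same two propyl carbons and O2. Three boron-carbon bonds on the left thus become two boron-carbon bonds and one boron-oxygen bond on the right. O2 has one neighbour on the left, C4, and two on the right, C4 and B3. C4 has three neighbours on both sides: its methyl carbon, C8 and O2. C8 keeps its two hydrogens throughout: on the left it is a methylene group between B3 and C4, on the right the methylene end of a double bond. The two propyl groups stay on B3 and the methyl group stays on C4, each unbranched propyl chain being attached through its own methylene carbon. Every hydrogen stays on the carbon that bears it on the left. Both sides are neutral isomers, and every atom is free of formal charge as drawn. Energies are electronic, at B3LYP-D3(BJ)/def2-SVP in the gas phase, counted from the minimum at the reactant end of the path; how far a bond has come means the share made of its change in Wiberg bond order between the path's two ends. The step has a barrier of 8.5 kcal/mol and a reaction energy of -18.8 kcal/mol. The saddle point in numbers: B3-O2 1.57 Å (bond order 0.72) and B3-C8 1.88 Å (bond order 0.56). The 32 steps of its class, computed alike, have a median of 52% for how far the two forming and breaking bonds have come at the saddle point, and eight of ten lie between 50% and 54%; here it is 50% on the mean: this step lies at the lower edge of that span, within a point of its end. Cut in two at their median reaction energy, -14.0 kcal/mol, these steps stand so: the more downhill half has its saddle points at a median of 51%, the other half at 52%: within a point of each other: in this class the two halves do not part; this step is of the more downhill half. Three classes, computed alike and ordered by their median reaction energies, each with that median and, behind it, the median of how far the bonds have come at its saddle points: 279 steps of the kind a 1,3-dipolar cycloaddition of a nitrile imine to an alkene: -56.1 kcal/mol, 23%; this step's own class, 32 steps: -14.0 kcal/mol, 52%; 30 steps of the kind a four-centre elimination of a hydrogen halide: +14.2 kcal/mol, 50%. Eight of ten or more of the steps of this step's class keep within 2 points of its median; allow for as much on a next step of the class.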